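Looking at the reactant `N#C[C@H](O)C=O` next to the product `N#CO/C=C/O`, the forecaster thought of a shift of the cyano group from carbon to oxygen over a three-atom unit. Let us put the labels on the board before we retell the rest: `N#[C:4][C@H:3](O)[CH:5]=[O:6]>>N#[C:4][O:6]/[CH:5]=[CH:3]/O`. In the reactant, C4 is the cyano carbon and is bonded to C3, the carbon that bears the hydroxyl group. C3 is also bonded to C5, the aldehyde carbon, and C5 is doubly bonded to O6. In the product, C4 is bonded to O6. So C3-C4 breaks and C4-O6 forms. Alongside that, C3-C5 rises to a double bond and C5-O6 drops to a single bond. The four reacting atoms C3, C4, O6 and C5 form a ring of four atoms at the transition state.

Now the reasoning toward the guesses. The forecaster reasoned that a shift of this kind through a four-membered ring has poor orbital overlap. It expected the transition state to be strongly polarised, with the cyano group carrying negative charge and the three-atom unit carrying positive charge. The forecaster pictured something like a tight ion pair, in which cyanide would sit between carbon and oxygen. The forecaster thought that the hydroxyl group on C3 would help the positive charge. The forecaster argued that the gas phase would give the charge separation no support, and that the barrier should be high for that reason and for the poor overlap. On the position, the forecaster judged that the product should lie somewhat above the reactant, which it thought would push the transition state toward the product side. The forecaster concluded that the two partial bonds would both be long and alike in a bridging arrangement, so its guess was a central transition state. The breaking bond was expected to be stretched somewhat beyond the forming one.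

We turn to the geometry at the saddle point. The calculation gives 1.54 Å for C4-O6 and 1.90 Å for C3-C4 at the transition state. To read how the bonding stands there we need a convention: charges are IAO charges and bond orders are Wiberg bond orders in the IAO basis, at B3LYP-D3(BJ)/def2-SVP on the data set's geometries. For the two bonds of the shift the calculation gives a bond order of 0.74 for C4-O6 at the transition state and a bond order of 0.48 for C3-C4. For the two bonds of the three-atom unit it gives a bond order of 1.29 for C3-C5 and a bond order of 1.37 for C5-O6. On each bond's share of its change: C4-O6 has made 65% of its change in bond order, and C3-C4 has made 54% of its change in bond order. The calculation also gives a synchronicity of 0.90 at the transition state. The ion-pair idea asks about charges, and here the calculation gives C4 with a charge of 0.17 e at the transition state, C3 with a charge of -0.03 e and O6 with a charge of -0.24 e.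

Next come the energies, and we write their convention on the board: what follows is electronic energy at B3LYP-D3/TZVP in the gas phase wherever nothing else is named, with each barrier counted from the reactant as the data set optimised it on its own. The energies are the RGD1 data set's own, at B3LYP-D3/TZVP; the set assigned the saddle point to this reaction with a trained classifier and reports no path followed from it at a DFT level; bond orders and charges are ours, at B3LYP-D3(BJ)/def2-SVP on the data set's geometries. For the forward step the calculation gives an 85.1 kcal/mol barrier in electronic energy at B3LYP-D3/TZVP in the gas phase (above the reactant as the data set optimised it on its own). Between the two sides it gives a 24.0 kcal/mol reaction energy in electronic energy at B3LYP-D3/TZVP in the gas phase (between the molecules of the two sides, each as the data set optimised it on its own). For the way back it gives a 61.1 kcal/mol reverse barrier in electronic energy at B3LYP-D3/TZVP in the gas phase (above the product as the data set optimised it on its own).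

Now we go through the items one by one. On the forming bond: the blind forecast of 1.98 Å for C4-O6 at the transition state is 0.44 Å longer than the calculated value. On the breaking bond: the forecast of 2.10 Å for C3-C4 is 0.20 Å longer than the calculated value. On the position of the transition state: the blind forecast that the transition state would be central holds: the saddle point is central. On the barrier: the blind forecast of 43.0 kcal/mol for the barrier in electronic energy at B3LYP-D3/TZVP in the gas phase (above the reactant as the data set optimised it on its own) lies 42.1 kcal/mol under the calculated value.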